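`O=C1CC[N+:1](=[CH2:8])[N-:6]1.CC(=O)N(C)[CH:3]=[CH2:4]>>CC(=O)N(C)[C@H:3]1[N:6]2C(=O)CC[N:1]2[CH2:8][CH2:4]1`

`O=C1CC[N+:1](=[CH2:8])[N-:6]1.COC(OC)[CH:3]=[CH2:4]>>COC(OC)[C@@H:3]1[N:6]2C(=O)CC[N:1]2[CH2:8][CH2:4]1`

The pair shown is made of two reactions of a single class: each time, from left to right as drawn, a 1,3-dipolar cycloaddition of an azomethine imine to an alkene.

The acetyl(methyl)amino member and the dimethoxymethyl member start from the same azomethine imine, `[CH2:8]=[N+:1]1CCC(=O)[N-:6]1`, a five-membered ring that holds a carbonyl group. In this partner, N1 carries a positive charge and a double bond to the methylene carbon C8, and N6 carries a negative charge. Beside it on the left-hand side, the acetyl(methyl)amino member has the alkene `[CH2:4]=[CH:3]N(C)C(C)=O` and the dimethoxymethyl member has the alkene `[CH2:4]=[CH:3]C(OC)OC`. In each alkene, C3 and C4 share the double bond, and C4 is the methylene end.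

On the right-hand side, each member has one neutral molecule: `CC(=O)N(C)[C@@H:3]1[CH2:4][CH2:8][N:1]2CCC(=O)[N:6]12` for the acetyl(methyl)amino member and `COC(OC)[C@H:3]1[CH2:4][CH2:8][N:1]2CCC(=O)[N:6]12` for the dimethoxymethyl member. Each has two five-membered rings sharing a nitrogen-nitrogen bond. In both members, the new bonds are C8-C4 and N6-C3. C8-N1 drops to a single bond, and C4-C3 drops to a single bond. The charges on N1 and N6 are gone.

The one changed group sits on C3 on both sides, directly on an atom whose bonds change. In the acetyl(methyl)amino member, C3 carries a nitrogen bearing a methyl and an acetyl group. In the dimethoxymethyl member, C3 carries a carbon bearing two methoxy groups. None of the changing bonds lies within the group.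

The reaction energies compared are electronic ones, from the single level B3LYP-D3(BJ)/def2-SVP; one definition serves both members: right-hand side less left-hand side, taken between the separate, relaxed molecules of the two sides; reaction energies are ranked with their signs, the more negative being the lower, and not ranked at 1.0 kcal/mol or less apart; the structures of reactants and products were optimised once, in the gas phase, and both media use them.

In the gas phase the acetyl(methyl)amino member shows a reaction energy of -41.3 kcal/mol, the dimethoxymethyl member one of -49.5 kcal/mol: the dimethoxymethyl member is lower in reaction energy by 8.2 kcal/mol.

The reaction energies in a conductor-like polarizable continuum model of acetonitrile are -31.8 kcal/mol (the acetyl(methyl)amino member) and -40.9 kcal/mol (the dimethoxymethyl member); the two differ by 9.1 kcal/mol, with the dimethoxymethyl member the lower.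

On paper, the dimethoxymethyl member's reaction forwards and the acetyl(methyl)amino member's backwards add up to an exchange, whose energy is the dimethoxymethyl member's reaction energy less the acetyl(methyl)amino member's.

From the gas phase to the conductor-like model of acetonitrile, +9.5 kcal/mol is the shift of the acetyl(methyl)amino member's reaction energy and +8.6 kcal/mol that of the dimethoxymethyl member's: the difference goes from -8.2 kcal/mol to -9.1 kcal/mol, a change of 0.9 kcal/mol.

For 288 counted pairs from 303 reactions of the class, a reaction energy shifts by 5.5 kcal/mol in the median, a difference by 0.8 kcal/mol (sizes only); eight in ten differences change by 1.6 kcal/mol at most; for the 200 pairs that can be ranked in the gas phase, the ranking in the conductor-like model of acetonitrile is the same in 165, reversed in 3 and too close to call in 32; the pairs counted for the class include this pair.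

If a further pair from the class is to be judged, take the difference as it stands in the gas phase and use that value in the conductor-like model of acetonitrile: eight pairs out of ten stay within 1.6 kcal/mol; the lower member stays the lower in 165 of 200 pairs that can be ranked; one reaction energy alone shifts by 5.5 kcal/mol in the median, at least double the 0.8 kcal/mol of a difference; whether the continuum model is right in itself, these counts do not say.

For this pair the rule is off by 0.9 kcal/mol, a miss within the 1.6 kcal/mol that covers eight pairs in ten; in the gas phase as in the conductor-like model of acetonitrile, the lower reaction energy belongs to the dimethoxymethyl member.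

How often such an estimate holds was counted on some computed cases of the class; for further cases it may hold less often.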